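In `C[C:5](C)=[N+:6]=[N-:1].C[C:2](C)=[CH2:9]>>C[C:5]1(C)[N:6]=[N:1][CH2:9][C:2]1(C)C` two bonds form: C5-C2 joins the carbon end of the diazo compound to the substituted carbon of the alkene, and N1-C9 joins the terminal nitrogen of the diazo compound to the methylene end of the alkene. At the same atoms, C5-N6 drops to a single bond and C2-C9 drops to a single bond. The diazo compound is a chain of C5, N6 and N1, with a formal positive charge on N6 and a formal negative charge on N1; two methyl groups sit on C5. The alkene is isobutene, in which two methyl groups sit on C2 and C9 carries only hydrogen. The product is a neutral ring of five atoms, with no formal charge left on N6 or N1. In this ring C5 and C2 are directly bonded carbons, each bearing two methyl groups, and C9 is a ring methylene bonded to N1.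

Of this reaction's class 30 reactions are computed by us and summarised on a card (the numbers of one class's reactions, counted together); each is, as drawn, a 1,3-dipolar cycloaddition of a diazo compound to an alkene; all of them pair a diazo compound with 1,1-dicyanoethene, N-allylmaleimide, or a monosubstituted or 1,1-disubstituted alkene; the card takes, of each reaction, the path that bonds the substituted carbon of the alkene to the carbon end of the dipole. All energies here are electronic, at ωB97M-V/def2-TZVP//B3LYP-D3(BJ)/def2-SVP in the gas phase, and a barrier is measured from the separated molecules. Half of the card's barriers lie under 14.1 kcal/mol, half over it; the middle eight tenths reach from 9.1 kcal/mol to 20.5 kcal/mol. For a member left out, the estimate by the others' median lies 3.9 kcal/mol from its calculated barrier on the mean; it comes within two kcal/mol for 30% of the members. Left out in its turn, this reaction is given 14.0 kcal/mol. Computed for this reaction itself, the barrier is 18.0 kcal/mol. That lies inside the span of the card's middle eight tenths. By 4.0 kcal/mol the estimate is too low: a miss about as large as the card's mean error, 3.9 kcal/mol. At the saddle point, eight of ten of the card's reactions show C5-C2 at 2.26 Å to 2.42 Å; estimate 2.32 Å, calculation 2.36 Å; eight of ten of the card's reactions show N1-C9 at 1.92 Å to 2.17 Å; estimate 2.09 Å, calculation 2.17 Å.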